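`C[S:4][O:5][C@@H:6](Cc1ccccc1)[C:9]#[CH:7]`

C6 carries a hydrogen, a benzyl group, the oxygen O5 and the alkyne carbon C9. O5 is bonded to S4, which bears a methyl group, and the alkyne ends in C7 with its hydrogen. As drawn: `C[S:4][O:5][C@@H:6](Cc1ccccc1)[C:9]#[CH:7]>>C[S@@:4]([CH:7]=[C:9]=[CH:6]Cc1ccccc1)=[O:5]`.

As drawn, from left to right, this step is a [2,3]-sigmatropic rearrangement of a propargylic sulfenate to an allenyl sulfoxide.

C7-S4 forms and C6-O5 breaks, and the reacting atoms make a ring of five atoms at the transition state. Drawn left to right, C9-C6 rises to a double bond, O5-S4 rises to a double bond and C7-C9 drops to a double bond from a triple one.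

The forecaster reasoned that the linear alkyne would bend only a little at C9 on its way to the central allene carbon. It reasoned that the lone pair on S4 would be a good nucleophile toward C7. The forecaster argued that the weak sulfur-oxygen single bond would balance bond breaking against bond making. The forecaster concluded that these features should set the barrier. For the reaction energy, the forecaster expected the new sulfur-oxygen double bond and carbon-sulfur bond to outweigh the two bonds given up. It thought that turning the alkyne into an allene would cost a little. It still expected a clearly downhill step.

For the numbers, unless something else is named, an energy here is an electronic energy at ωB97M-V/def2-TZVP on geometries from B3LYP-D3(BJ)/def2-SVP in the gas phase and a barrier is counted from the reactant at its lowest located minimum. The calculation gives a barrier of 23.4 kcal/mol above the reactant at its lowest located minimum, in electronic energy at ωB97M-V/def2-TZVP//B3LYP-D3(BJ)/def2-SVP in the gas phase. On the height of the climb, the blind forecast of 18.0 kcal/mol for the barrier in electronic energy above the reactant at its lowest located minimum at ωB97M-V/def2-TZVP//B3LYP-D3(BJ)/def2-SVP in the gas phase lies 5.4 kcal/mol under the calculated value.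

The next kind of energy brings a barrier of 22.1 kcal/mol above the reactant at its lowest located minimum, in electronic energy with zero-point energy at ωB97M-V/def2-TZVP//B3LYP-D3(BJ)/def2-SVP in the gas phase. Going on, the step has a barrier of 21.8 kcal/mol above the reactant at its lowest located minimum, in enthalpy at ωB97M-V/def2-TZVP//B3LYP-D3(BJ)/def2-SVP in the gas phase. Then comes a barrier of 22.9 kcal/mol above the reactant at its lowest located minimum, in free energy (harmonic, 1 atm) at ωB97M-V/def2-TZVP//B3LYP-D3(BJ)/def2-SVP in the gas phase.

Low modes after Grimme means that each vibration's entropy lies between that of a harmonic oscillator and that of a free rotor, the softer the vibration the closer to the rotor, while zero-point energy and enthalpy stay harmonic. That treatment leaves the step with a barrier of 22.6 kcal/mol above the reactant at its lowest located minimum, in free energy (low modes after Grimme, 1 atm) at ωB97M-V/def2-TZVP//B3LYP-D3(BJ)/def2-SVP in the gas phase. Changing the standard state gives a barrier of 22.9 kcal/mol above the reactant at its lowest located minimum, in free energy (harmonic, 1 M) at ωB97M-V/def2-TZVP//B3LYP-D3(BJ)/def2-SVP in the gas phase and a barrier of 22.6 kcal/mol above the reactant at its lowest located minimum, in free energy (low modes after Grimme, 1 M) at ωB97M-V/def2-TZVP//B3LYP-D3(BJ)/def2-SVP in the gas phase.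

Now the level of theory: the barrier in electronic energy above the reactant at its lowest located minimum in the gas phase, always with the saddle point and the minima on both sides as optimised at B3LYP-D3(BJ)/def2-SVP, comes to 20.5 kcal/mol at B3LYP-D3(BJ)/def2-SVP, 21.4 kcal/mol at B3LYP/6-31G(d), 19.7 kcal/mol at B3LYP-D3(BJ)/6-31G(d), 28.3 kcal/mol at M06-2X/6-31G(d) and 23.4 kcal/mol at ωB97M-V/def2-TZVP. Set against the level that made the geometries, in electronic energy in the gas phase, the change from B3LYP-D3(BJ)/def2-SVP to B3LYP/6-31G(d)//B3LYP-D3(BJ)/def2-SVP moves the barrier, counted from the reactant at its lowest located minimum, by 0.9 kcal/mol: the two values count as about the same. Likewise, in electronic energy in the gas phase, the change from B3LYP-D3(BJ)/def2-SVP to B3LYP-D3(BJ)/6-31G(d)//B3LYP-D3(BJ)/def2-SVP moves the barrier, counted from the reactant at its lowest located minimum, by 0.8 kcal/mol: the two values count as about the same. Then, in electronic energy in the gas phase, the change from B3LYP-D3(BJ)/def2-SVP to M06-2X/6-31G(d)//B3LYP-D3(BJ)/def2-SVP raises the barrier, counted from the reactant at its lowest located minimum, by 7.8 kcal/mol.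

The step ends on a reaction energy of -4.9 kcal/mol between the minima at the two ends of the path, in electronic energy at ωB97M-V/def2-TZVP//B3LYP-D3(BJ)/def2-SVP in the gas phase. Its two end species show a reaction energy of -2.7 kcal/mol between the reactant and the product, each at its lowest located minimum, in electronic energy at ωB97M-V/def2-TZVP//B3LYP-D3(BJ)/def2-SVP in the gas phase. Its path also carries a reaction energy of 3.0 kcal/mol between the minima at the two ends of the path, in electronic energy at B3LYP-D3(BJ)/def2-SVP in the gas phase. The blind forecast of -19.0 kcal/mol for the reaction energy in electronic energy between the reactant and the product, each at its lowest located minimum at ωB97M-V/def2-TZVP//B3LYP-D3(BJ)/def2-SVP in the gas phase lies 16.3 kcal/mol under the calculated value.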